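Start with the drawing, class: `C/[N:1]=[N+:2](\C)[N-:5]C.COC(=O)[CH:6]=[CH2:9]>>COC(=O)[C@@H:6]1[N:5](C)[N:2](C)[N:1](C)[CH2:9]1`. What sits on the reacting atoms? Each of the three nitrogens N1, N2 and N5 carries a methyl group; N2 bears the formal plus charge and N5 the formal minus. On the other partner, C6 carries the ester group and C9 is a bare methylene end. Now read off the changes. N1-C9 forms, N5-C6 forms, C9-C6 drops to a single bond, and N1-N2 drops to a single bond. The transition state you are looking at is the exo one, with the ester carbonyl group s-trans to the C6-C9 double bond and the reacting atoms in a ring of five.

As drawn, from left to right, this step is a 1,3-dipolar cycloaddition of an azimine to an alkene.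

What would you anticipate from this drawing alone? The forecaster reasoned that an electron-poor alkene should make the climb easier, while the methyl groups on nitrogen should hinder the approach. The forecaster expected an exothermic step, since two carbon-nitrogen sigma bonds would replace two weaker pi bonds and the separated charges would vanish in a neutral ring. Repulsion among three neighbouring nitrogen lone pairs should temper that gain.

Let us settle our terms: barriers are counted from the separated molecules; unless something else is named they are given in electronic energy, in the gas phase, at ωB97M-V/def2-TZVP//B3LYP-D3(BJ)/def2-SVP. How high is the climb? The calculation gives a barrier of 18.9 kcal/mol in electronic energy above the separated molecules at ωB97M-V/def2-TZVP//B3LYP-D3(BJ)/def2-SVP in the gas phase. The blind forecast of 12.0 kcal/mol for the barrier in electronic energy above the separated molecules at ωB97M-V/def2-TZVP//B3LYP-D3(BJ)/def2-SVP in the gas phase lies 6.9 kcal/mol under the calculated value.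

But which kind of energy do you want? Include the zero-point energy and you reach a barrier of 20.1 kcal/mol in electronic energy with zero-point energy above the separated molecules at ωB97M-V/def2-TZVP//B3LYP-D3(BJ)/def2-SVP in the gas phase. Enthalpy brings a barrier of 19.6 kcal/mol in enthalpy above the separated molecules at ωB97M-V/def2-TZVP//B3LYP-D3(BJ)/def2-SVP in the gas phase. Free energy brings a barrier of 33.2 kcal/mol in free energy (harmonic, 1 atm) above the separated molecules at ωB97M-V/def2-TZVP//B3LYP-D3(BJ)/def2-SVP in the gas phase.

The treatment of low modes after Grimme places each vibration's entropy between that of a harmonic oscillator and that of a free rotor, the closer to the rotor the softer the vibration, and it leaves zero-point energy and enthalpy harmonic. With it you read a barrier of 33.8 kcal/mol in free energy (low modes after Grimme, 1 atm) above the separated molecules at ωB97M-V/def2-TZVP//B3LYP-D3(BJ)/def2-SVP in the gas phase. Change the standard state and you find a barrier of 31.3 kcal/mol in free energy (harmonic, 1 M) above the separated molecules at ωB97M-V/def2-TZVP//B3LYP-D3(BJ)/def2-SVP in the gas phase. Use both changes and you arrive at a barrier of 31.9 kcal/mol in free energy (low modes after Grimme, 1 M) above the separated molecules at ωB97M-V/def2-TZVP//B3LYP-D3(BJ)/def2-SVP in the gas phase.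

What happens if you keep the geometries and change the method? On the geometries optimised at B3LYP-D3(BJ)/def2-SVP, the saddle point's and those of the minima on both sides, the barrier in electronic energy above the separated molecules in the gas phase comes to 13.5 kcal/mol at B3LYP-D3(BJ)/def2-SVP, 13.9 kcal/mol at B3LYP-D3(BJ)/6-31G(d), 18.6 kcal/mol at ωB97X-D/6-311+G(d,p), 16.3 kcal/mol at ωB97X-D/def2-SVP and 18.9 kcal/mol at ωB97M-V/def2-TZVP. Swap the basis set, keeping the functional, and going from B3LYP-D3(BJ)/def2-SVP to B3LYP-D3(BJ)/6-31G(d)//B3LYP-D3(BJ)/def2-SVP, in electronic energy in the gas phase, moves the barrier, counted from the separated molecules, by 0.4 kcal/mol, which counts as about the same. Swap the functional, keeping a basis set of the same name, and going from B3LYP-D3(BJ)/def2-SVP to ωB97X-D/def2-SVP//B3LYP-D3(BJ)/def2-SVP, in electronic energy in the gas phase, raises the barrier, counted from the separated molecules, by 2.8 kcal/mol. Swap both, and going from B3LYP-D3(BJ)/def2-SVP to ωB97X-D/6-311+G(d,p)//B3LYP-D3(BJ)/def2-SVP, in electronic energy in the gas phase, raises the barrier, counted from the separated molecules, by 5.1 kcal/mol.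

Last comes the medium: going from the gas phase to a conductor-like polarizable continuum model of toluene at B3LYP-D3(BJ)/def2-SVP, in electronic energy, moves the barrier, counted from the separated molecules, by 0.6 kcal/mol, which counts as about the same, and going from the gas phase to the SMD (solvation model based on density) continuum model of toluene at B3LYP-D3(BJ)/def2-SVP, in electronic energy, moves the barrier, counted from the separated molecules, by 0.7 kcal/mol, which counts as about the same. Your second solvent gives another pair: going from the gas phase to a conductor-like polarizable continuum model of acetonitrile at B3LYP-D3(BJ)/def2-SVP, in electronic energy, lowers the barrier, counted from the separated molecules, by 1.5 kcal/mol, and going from the gas phase to the SMD (solvation model based on density) continuum model of acetonitrile at B3LYP-D3(BJ)/def2-SVP, in electronic energy, lowers the barrier, counted from the separated molecules, by 1.9 kcal/mol.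

Where does the step lead? The step has a -34.4 kcal/mol reaction energy in electronic energy between the separate, relaxed molecules of the two sides at ωB97M-V/def2-TZVP//B3LYP-D3(BJ)/def2-SVP in the gas phase. The blind forecast of -38.0 kcal/mol for the reaction energy in electronic energy between the separate, relaxed molecules of the two sides at ωB97M-V/def2-TZVP//B3LYP-D3(BJ)/def2-SVP in the gas phase lies 3.6 kcal/mol under the calculated value. The path ends with a -31.3 kcal/mol reaction energy in electronic energy between the minima at the two ends of the path at ωB97M-V/def2-TZVP//B3LYP-D3(BJ)/def2-SVP in the gas phase. The geometry's own level gives a -25.0 kcal/mol reaction energy in electronic energy between the minima at the two ends of the path at B3LYP-D3(BJ)/def2-SVP in the gas phase.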